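A: Start with what the forecaster could see. It had the two drawn structures, `O[C@@]12CO[C@@H]1C2` going to `C[C@@]1(O)[C-]=[O+]C1`, the list of bonds that change, and the level and medium. It had no energy, no length and no bond order from the calculation.

B: Then read me the change off the drawings.

A: With labels the step is `O[C@@]12C[O:8][C@@H:6]1[CH2:2]2>>O[C@@]1([CH3:2])C[O+:8]=[C-:6]1`. H6 sits on C6 in the reactant. C6-H6 breaks and C2-H6 forms, so the hydrogen moves to the neighbouring carbon. C2-C6 breaks in the same step. C2 ends as a methyl group on the carbon that bears the hydroxyl group. C6 stays in a ring of four atoms next to O8, drawn with a formal negative charge beside a formally positive oxygen.

B: Three reacting atoms, then, in a ring of three at the saddle point. How did the forecaster get from there to a barrier?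

A: The forecaster reasoned that opening the bicyclic skeleton should pay back part of the price. It thought that making a carbon with only two bonds would still be costly. The forecaster held that a lone pair on O8 would help C6, and it expected the hydroxyl group to be a spectator. It expected the product to lie above the reactant, and it reasoned that the barrier should stand above that again.

B: And the geometry?

A: The forecaster argued that an energy-consuming step should have a transition state like the product. It pictured C2-C6 as essentially broken, and it thought that the ring of four atoms would limit how far the two carbons could part. It expected H6 to be stretched away from C6 and to lean toward C2.

B: Now the calculation. Where do the two breaking bonds begin?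

A: The calculation gives C6-H6 measuring 1.09 Å at the reactant end of the path and C2-C6 measuring 1.51 Å. At the saddle point it gives C2-H6 at 1.37 Å and C6-H6 at 1.32 Å and C2-C6 at 1.94 Å at the transition state.

B: How far have the bonds changed there?

A: A word on the measure: the bond orders are of Wiberg's kind, in the IAO basis and the charges are IAO charges, at B3LYP-D3(BJ)/def2-SVP. By that measure the three forming and breaking bonds have made 45% of their change in bond order on average at the transition state. As for the course of the change, along the path the bonds change in one stage.

B: What of the oxygen next to C6?

A: The calculation gives C6-O8 with a bond order of 1.13 at the transition state.

B: Then the energy. What convention?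

A: For the energies, the level is ωB97M-V/def2-TZVP//B3LYP-D3(BJ)/def2-SVP in the gas phase and the energies are given in electronic energy, unless something else is named; a barrier is counted from the minimum at the reactant end of the path. The calculation gives a barrier of 53.6 kcal/mol in electronic energy above the minimum at the reactant end of the path at ωB97M-V/def2-TZVP//B3LYP-D3(BJ)/def2-SVP in the gas phase.

B: And the far end of the path?

A: The calculation gives a reaction energy of 25.6 kcal/mol in electronic energy between the minima at the two ends of the path at ωB97M-V/def2-TZVP//B3LYP-D3(BJ)/def2-SVP in the gas phase.

B: Take the guesses one at a time. The height?

A: On the barrier, the blind forecast of 40.0 kcal/mol for the barrier in electronic energy above the minimum at the reactant end of the path at ωB97M-V/def2-TZVP//B3LYP-D3(BJ)/def2-SVP in the gas phase came out 13.6 kcal/mol too low.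

B: The place of the saddle point along the path?

A: On that point, the blind forecast that the transition state would be late does not hold: the transition state is central.

B: The bond from C6 to the hydrogen?

A: On this length, the blind forecast of 1.35 Å for C6-H6 at the transition state came out 0.03 Å too long, which counts as a hit.

B: And the carbon-carbon bond of the three-membered ring?

A: On that length, the forecast of 2.05 Å for C2-C6 came out 0.11 Å too long, which counts as a hit.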